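Question: for the ring closure `C=C[C:8](C(=O)OC)=[N+:7]=[N-:1].N#C[C:4](C#N)=[CH2:5]>>C=C[C@@:8]1(C(=O)OC)[N:7]=[N:1][CH2:5][C:4]1(C#N)C#N`, what does a forecast made from the structures alone say about the barrier, the lengths of the two new bonds and the position of the transition state, and what does the calculation find on each point?

The forecaster thought at once of the two cyano groups on C4. It reasoned that they would drain electron density from the methylene carbon C5, and that C5 should therefore be the site most open to nucleophilic attack. On the diazo side the forecaster argued that the ester group and the vinyl group would pull density away from C8, and so mistook the terminal nitrogen N1 for the more available nucleophilic end, which in a diazo compound is the carbon. From this the forecaster concluded that N1-C5 would be the shorter of the two contacts at the transition state, and that C8-C4 would remain the longer one. The forecaster reasoned further that joining the two fully substituted carbons would be the costly part and should happen mostly beyond the transition state. For the barrier the forecaster pictured a strong acceptor meeting a reasonable donor, and it expected the loss of conjugation at C8 to add to the climb. Because the forming bonds would still be long and the reorganisation would be confined to the nitrogen-carbon contact, the forecaster judged that the transition state should lie early on the path.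

Now the calculation. The drawn structures show that two bonds form, C8-C4 and N1-C5, and that a five-membered ring with two adjacent nitrogens results. As to names, partner A is `C=C[C:8](=[N+:7]=[N-:1])C(=O)OC`, which bears N1, N7 and C8, and partner B is `[CH2:5]=[C:4](C#N)C#N`, which bears C4 and C5. At the saddle point the reacting atoms make a ring of five atoms, and the ester carbonyl group is s-trans to the reacting C8-N7 double bond.

The geometry comes before the energies. The optimised saddle point has C8-C4 at 2.63 Å at the transition state. On this carbon-carbon distance, the forecast of 2.75 Å for C8-C4 is 0.12 Å longer than the calculated value and counts as a hit. The second contact in the same structure is N1-C5 at 1.79 Å. The forecast of 2.05 Å for N1-C5 is 0.26 Å longer than the calculated value. For scale, the ring once closed shows C8-C4 at 1.60 Å at the product end of the path and N1-C5 at 1.47 Å.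

How far has each bond come in terms of bond order? A word on definitions: the bond orders are of Wiberg's kind, in the IAO basis and the charges are IAO charges, at B3LYP-D3(BJ)/def2-SVP. In these terms C8-C4 has covered 19% of the way to its product bond order at the transition state, while N1-C5 has covered 58% of the way to its product bond order. The computed measure of evenness is a synchronicity of 0.49 at the transition state, and on average the two forming bonds stand at 39% of their change in bond order at the transition state. Regarding the place of the saddle point on the path, the blind forecast that the transition state would be early holds: this is an early transition state.

The energies remain. By convention, energies are given in electronic energy at ωB97M-V/def2-TZVP//B3LYP-D3(BJ)/def2-SVP in the gas phase, unless something else is named, and a barrier is counted from the separated molecules. The product side is reached with a reaction energy of -20.3 kcal/mol in electronic energy between the separate, relaxed molecules of the two sides at ωB97M-V/def2-TZVP//B3LYP-D3(BJ)/def2-SVP in the gas phase. At the level of the geometry itself the calculation gives a barrier of 7.4 kcal/mol in electronic energy above the separated molecules at B3LYP-D3(BJ)/def2-SVP in the gas phase. Splitting that climb into its parts, bending the first molecule into shape costs an electronic distortion energy of partner A of 19.5 kcal/mol at B3LYP-D3(BJ)/def2-SVP in the gas phase. For the second molecule the cost is an electronic distortion energy of partner B of 12.3 kcal/mol at B3LYP-D3(BJ)/def2-SVP in the gas phase. Set against both stands an electronic interaction energy of -24.5 kcal/mol between the two distorted partners at the transition state at B3LYP-D3(BJ)/def2-SVP in the gas phase. The refined single-point energy yields a barrier of 14.4 kcal/mol in electronic energy above the separated molecules at ωB97M-V/def2-TZVP//B3LYP-D3(BJ)/def2-SVP in the gas phase. For this height, the blind forecast of 11.0 kcal/mol for the barrier in electronic energy above the separated molecules at ωB97M-V/def2-TZVP//B3LYP-D3(BJ)/def2-SVP in the gas phase lies 3.4 kcal/mol under the calculated value.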